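`N#CC[C:3]#[N+:9][S-:7].C/[N:4]=[CH:6]/CC(F)(F)F>>C[N:4]1[C:3](CC#N)=[N:9][S:7][C@H:6]1CC(F)(F)F`

`[CH:3]#[N+:9][S-:7].C/[N:4]=[CH:6]/CC(F)(F)F>>C[N:4]1[CH:3]=[N:9][S:7][C@H:6]1CC(F)(F)F`

The pair shown is made of two reactions of a single class: from left to right as drawn, a 1,3-dipolar cycloaddition of a nitrile sulfide to an imine each time.

Both the cyanomethyl member and the hydrogen member have the same imine on the left-hand side: N4 bears a methyl group, C6 bears a trifluoroethyl group, and N4-C6 is a double bond. The partner on that side is in each case a nitrile sulfide, an open chain of C3, N9 and S7 with a triple bond C3-N9, a formal positive charge on N9 and a formal negative charge on S7. The right-hand side of each reaction is a single molecule, a five-membered ring of N4, C3, N9, S7 and C6. This ring has two bonds that the left-hand side lacks, the new bonds C3-N4 and S7-C6, and no drawn bond is gone. N4-C6 drops to a single bond, and C3-N9 is drawn as a double bond. N9 and S7 carry no formal charge in the ring, and C6 is drawn as a stereocentre. The one group that is changed sits on C3, an atom whose bonds change, on both sides of each reaction: a cyanomethyl group in the cyanomethyl member, a hydrogen in the hydrogen member. In the cyanomethyl group, a methylene carbon is bonded to C3, and the cyano group is attached to that methylene carbon, one atom removed from C3.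

Two reaction energies within 1.0 kcal/mol of each other are too close to call; otherwise the more negative one is named as the lower; neither the level nor the medium changes: each number is a reaction energy at B3LYP-D3(BJ)/def2-SVP in the gas phase; either member's reaction energy is a difference between the separate, relaxed molecules of the two sides: right-hand side less left-hand side; the structures of reactants and products were optimised once, at B3LYP-D3(BJ)/def2-SVP, and their harmonic frequencies come from that level too; the conditions behind a free energy are an ideal gas at 1 atm for each molecule, and 298.15 K; two molecules end as one in both reactions: translation and rotation are given up for vibration, a loss of entropy that the free energy counts and the electronic energy does not.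

The cyanomethyl member's reaction energy in electronic energy amounts to -48.0 kcal/mol, the hydrogen member's to -44.8 kcal/mol: the cyanomethyl member is lower in reaction energy by 3.2 kcal/mol.

In free energy, -30.0 kcal/mol is computed as the reaction energy of the cyanomethyl member, -28.2 kcal/mol as that of the hydrogen member; the difference comes to 1.8 kcal/mol, and the lower value belongs to the cyanomethyl member.

The difference, the hydrogen member's reaction energy less the cyanomethyl member's, is itself a reaction energy: that of a formal exchange, the hydrogen member's reaction run forwards and the cyanomethyl member's run backwards.

The step from electronic energy to free energy changes the reaction energy of the cyanomethyl member by +18.0 kcal/mol and that of the hydrogen member by +16.6 kcal/mol; the difference was +3.2 kcal/mol and becomes +1.8 kcal/mol: a change of 1.4 kcal/mol.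

For this class the count runs over 67 pairs, which draw on 56 reactions: the median shift of a reaction energy is 17.4 kcal/mol in size, the median change of a difference 0.6 kcal/mol; eight in ten differences change by 2.0 kcal/mol or less; a lower member is named in electronic energy in 51 pairs; in free energy that member stays lower in 47, gives way in none, and the call is too close in 4; this pair is part of that count.

Looking ahead to the next pair of this class, estimate the difference in free energy by the one in electronic energy; eight times out of ten the two lie within 2.0 kcal/mol; of the 51 ranked pairs the ranking survives in 47; the 0.6 kcal/mol of a difference compares with 17.4 kcal/mol for a reaction energy on its own: at least double; agreement between the two settings is counted; the accuracy of the harmonic treatment is a separate matter.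

In this pair the difference changes by 1.4 kcal/mol, within the rule's 2.0 kcal/mol; the ranking is the same both times: the cyanomethyl member lies lower in electronic energy and in free energy.

How often such an estimate holds was counted on some computed cases of the class; for further cases it may hold less often.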